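`C[Si](C)(C)[c:2]1c(=O)o[cH:1][cH:3][cH:9]1.Br[C:8]#[CH:5]`

Two new carbon-carbon bonds have to be made, C2-C8 and C1-C5, and the reaction as drawn is `C[Si](C)(C)[c:2]1c(=O)o[cH:1][cH:3][cH:9]1.Br[C:8]#[CH:5]>>C[Si](C)(C)[C@@:2]12C(=O)O[C@@H:1]([CH:3]=[CH:9]1)[CH:5]=[C:8]2Br`. As drawn, from left to right, this step is a Diels-Alder reaction of a 2-pyrone with an alkyne. Take the pyrone. Its ring holds six atoms, five carbons and one oxygen, and one of those carbons is the lactone carbonyl. C2 carries the trimethylsilyl group and stands right beside that carbonyl carbon. C1 carries a hydrogen and stands right beside the ring oxygen. Between these two reacting carbons lie C9 and C3, each with one hydrogen. The alkyne has two carbons: C8 carries the bromine and C5 carries a hydrogen. As drawn, the bromine-bearing C8 goes to the silyl-bearing C2, and C5 goes to C1, the carbon on the ring oxygen. The bromine therefore ends up on the carbon next to the one with the silyl group.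

The other bonds of the reacting atoms shift around these two. C9-C3, a single bond in the pyrone as drawn, rises to a double bond. C2-C9 drops to a single bond, and C3-C1 drops to a single bond. C8-C5 goes from a triple bond to a double bond. No bond is lost outright: the silyl group, the bromine and the lactone link all stay in place. Nothing leaves, and the product holds every atom of both partners.

The product is a bicycle, with two bridgehead carbons joined by three bridges of two atoms each. The bridgeheads are C2 and C1. One bridge is the new alkene of C8 and C5, with the bromine on C8 and a hydrogen on C5. Another is the alkene of C9 and C3, with a hydrogen on each carbon. The third is the lactone unit of carbonyl carbon and ring oxygen, carried over from the pyrone. C2 now bears silicon, the carbonyl carbon, C9 and C8, and has no hydrogen. C1 bears the ring oxygen, C3, C5 and its hydrogen.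

Counted from the complex of the two partners, the energies are electronic, at B3LYP-D3(BJ)/def2-SVP in the gas phase; how far a bond has come is measured by the share made of its change in Wiberg bond order from end to end of the path. This step's barrier is 27.4 kcal/mol and its reaction energy -32.7 kcal/mol. The saddle point in numbers: C2-C8 2.49 Å (bond order 0.25) and C1-C5 2.12 Å (bond order 0.37). The 234 steps of its class, computed alike, have a median of 33% for how far the two forming bonds have come at the saddle point, and eight of ten lie between 31% and 35%; here it is 31% on the mean: this step lies at the lower edge of that span, within a point of its end. Cut in two at their median reaction energy, -32.0 kcal/mol, these steps part so: the more downhill half has its saddle points at a median of 32%, the other half at 34%: in this class the bonds have come less far at the saddle points of the more downhill steps; this step is of the more downhill half. Beside two other classes computed alike, from the most downhill on, each with its median reaction energy and the median of how far the bonds have come at its saddle points: a 1,3-dipolar cycloaddition of a nitrile imine to an alkene, 281 steps: -56.1 kcal/mol, 23%; this step's class, 234 steps: -32.0 kcal/mol, 33%; a [1,5]-sigmatropic hydrogen shift, 624 steps: -1.7 kcal/mol, 49%. On a next step of this step's class allow for 2 points to either side of the class's median: eight of ten or more of its steps lie within that; less far the more downhill that next step is.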